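`C[N-:1][N+:7]#[C:8]C(F)(F)F.C/[CH:3]=[CH:2]\C1OCCO1`

Five atoms make up the ring in which the bonds change: N1, N7 and C8 in one molecule, C2 and C3 in the other. The reaction as drawn is `C[N-:1][N+:7]#[C:8]C(F)(F)F.C/[CH:3]=[CH:2]\C1OCCO1>>C[N:1]1[N:7]=[C:8](C(F)(F)F)[C@H:2](C2OCCO2)[C@@H:3]1C`. The step drawn here, read from left to right, is a 1,3-dipolar cycloaddition of a nitrile imine to an alkene.

Take the left-hand side atom by atom. In `C[N-:1][N+:7]#[C:8]C(F)(F)F`, N1 carries a methyl group and a formal negative charge. N7 sits next to it with a formal positive charge and is joined to C8 by a triple bond. C8 carries the trifluoromethyl group. In `C/[CH:3]=[CH:2]\C1OCCO1`, C2 and C3 are the two carbons of the double bond, drawn cis. C3 carries a methyl group, and C2 carries the ring with the two oxygen atoms. That ring, the trifluoromethyl group and both methyl groups come through unchanged as drawn.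

On the right-hand side, in `C[C@H:3]1[C@@H:2](C2OCCO2)[C:8](C(F)(F)F)=[N:7][N:1]1C`, the five atoms are closed into one ring. Going round it, we meet N1, N7, C8, C2, C3 and then N1 again. Two bonds form: C8-C2 and N1-C3. C2-C3 drops to a single bond. C8-N7 is drawn triple on the left and double on the right, and N1 and N7 stay joined. C2 and C3 are stereocentres in the drawn ring.

To follow the path, I need the ground rules of the calculation. The level is B3LYP-D3(BJ)/def2-SVP in the gas phase, the energies are given in electronic energy and a barrier is counted from the complex of the two partners, unless something else is named. Bond orders are Wiberg bond orders in the IAO basis and charges are IAO charges.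

The pairs to watch are C8 with C2 and N1 with C3, the atoms that end up bonded in the ring. Start with a point on the reactant side and read those two distances. 25% into the stretch of the path in which the bonds change, the electronic energy at B3LYP-D3(BJ)/def2-SVP in the gas phase stands at 8.5 kcal/mol above the complex of the two partners; C8-C2 is 2.41 Å long (bond order 0.17), N1-C3 is 2.57 Å long (0.14).

Where does the transition state lie on this stretch? The transition state comes at 30% of the stretch of the path in which the bonds change.

How high is the barrier to this step? The calculation gives the step an 8.8 kcal/mol barrier above the complex of the two partners, in electronic energy at B3LYP-D3(BJ)/def2-SVP in the gas phase. Next to it stands a 10.9 kcal/mol barrier above the complex of the two partners, in electronic energy at ωB97M-V/def2-TZVP//B3LYP-D3(BJ)/def2-SVP in the gas phase.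

How far have the two forming bonds got at that transition state? At the transition state the two forming bonds stand, on average, at 20% of their change in bond order; under 40% counts as early and over 60% as late, so it is early; the per cent of the stretch measures something else, the place on the way. The path runs in one stage.

What do the same two atom pairs, C8 with C2 and N1 with C3, look like on the product side of the transition state? 76% into the stretch of the path in which the bonds change, the electronic energy at B3LYP-D3(BJ)/def2-SVP in the gas phase stands at 21.4 kcal/mol below the complex of the two partners; C8-C2 is 1.75 Å long (bond order 0.85), N1-C3 is 1.99 Å long (0.69). At 76% of that stretch the path is not yet at its end: the energy there lies 42.5 kcal/mol above the minimum at the product end of the path. The whole step has a reaction energy of -63.9 kcal/mol between the minima at the two ends of the path, in electronic energy at B3LYP-D3(BJ)/def2-SVP in the gas phase.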